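What changes in the bonds of the step `C[C@H:10](C[NH:2][CH:5]=[O:9])[OH:3]>>C[C:10](C[NH:2][CH2:5][OH:9])=[O:3]`, how does its barrier depend on the kind of calculation, and what is to be allowed for on a next step of its class? A carbon-hydrogen bond forms, a hydrogen-oxygen bond forms, a carbon-hydrogen bond breaks, a hydrogen-oxygen bond breaks, a carbon-oxygen single bond becomes a double bond and a carbon-oxygen double bond becomes a single bond: this step and the other members of its class, steps that start from one molecule, taken from two public data sets and computed anew, share this pattern of bonds. For the class it counts which bonds change and which of them share an atom, nothing else in the molecule; no member has more than 10 non-hydrogen atoms. C5-H10 and O9-H3 have to be made, and C10-H10 and O3-H3 have to be broken. The reactant is an open-chain secondary alcohol and a formamide in one molecule. C10 is the alcohol carbon: it bears a methyl group, H10, the hydroxyl oxygen O3 with its hydrogen H3, and a methylene group that links it to N2. N2 carries one hydrogen and the formyl carbon C5, and C5 bears its own hydrogen and the doubly bonded O9. H10 passes from C10 to C5, and H3 passes from O3 to O9. C10-O3 rises to a double bond, and C5-O9 drops to a single bond. At the saddle point six reacting atoms, C10, H10, C5, O9, H3 and O3, form a ring, with N2 outside it. New in the product are a ketone carbonyl at C10 and a hydroxyl group on C5, which now bears two hydrogens. Electronic energies in the gas phase, barriers from the minimum at the reactant end of the path; both levels on geometries from B3LYP-D3(BJ)/def2-SVP. 58.6 kcal/mol at B3LYP-D3(BJ)/def2-SVP, 60.7 kcal/mol at ωB97M-V/def2-TZVP: this step's barrier moves by +2.1 kcal/mol between the two. In its class, 80 steps computed alike, the same change comes to +3.2 kcal/mol in the median and to between +1.9 kcal/mol and +5.4 kcal/mol in eight of ten: this step lies inside that span. Take the barrier at B3LYP-D3(BJ)/def2-SVP of a next step computed alike and add the median of its class; the barrier at ωB97M-V/def2-TZVP should lie within 2.2 kcal/mol of that: in the class itself that held for eight of ten or more of the steps. Left as it stands, this step's 58.6 kcal/mol at B3LYP-D3(BJ)/def2-SVP lies 2.1 kcal/mol from its barrier at ωB97M-V/def2-TZVP; the sum with the median, 61.8 kcal/mol, is 1.1 kcal/mol off, within the allowance. This step is itself among the 80 steps counted.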